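`[Rh+2:3]<-1<-2<-3<-4([O:1]C(=[O:4])C(C)(C)C)(<-[n:5]5ccccc5-c5ccc6c(c(cn(CC)c6[cH:6]5)C(=O)N)=O)<-[c]5([c]4(C)[c]3([c-]2([c]51C)C)C)C`

My organic partner is a quinolone with an ethyl group on its ring nitrogen and a carboxamide beside its ketone, and it sits on Rh3 through N5 of the pyridine ring attached to its benzene ring. The step reads: `[Rh+2:3]<-1<-2<-3<-4([O:1]C(=[O:4])C(C)(C)C)(<-[n:5]5ccccc5-c5ccc6c(c(cn(CC)c6[cH:6]5)C(=O)N)=O)<-[c]5([c]4(C)[c]3([c-]2([c]51C)C)C)C>>[Rh+2:3]<-1<-2<-3<-45(<-[O:1]=C([OH:4])C(C)(C)C)(<-[n:5]6ccccc6-c6[c:6]5c5c(cc6)c(c(C(N)=O)cn5CC)=O)<-[c-]5(C)[c]1(C)[c]4([c]2([c]35C)C)C`. At the start Rh3 bears pentamethylcyclopentadienyl and pivalate. It is not drawn, but at the start C6 is in contact with Rh3. I find O1 on the metal, and O4 is the free carbonyl oxygen of the pivalate. What happens here is a carbon-hydrogen cleavage at rhodium in which a bound carboxylate takes the hydrogen. As drawn, Rh3-C6 and H6-O4 form, and C6-H6 breaks. The neural network potential OrbMol v2 provided both energies and geometries. Opening the carboxylate chelate comes before this step and is not in the barrier. At the end I see a five-membered ring made of Rh3, N5, C6 and the pyridine and quinolone carbons that join the two aromatic parts. The ring of methylated carbons stays on Rh3 throughout.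

A forecaster worked this step blind: it saw the kind of step, the drawing and a short note on the start, and no number. It pictured one concerted, six-membered proton shuttle, with O4 swinging over to H6 while C6 leaned on the metal, and it took the pre-organised start as a sign of a modest barrier. The cationic metal acidified C6-H6 and pivalate was a fairly strong internal base, and it reasoned that both pushed the barrier down. Against them stood the ethyl group on the ring nitrogen near C6, which it saw pressing on the methylated ring as the aryl plane turned into the new metallacycle, so it set the barrier slightly above that of an unhindered aryl. For the end it weighed a strong metal-aryl bond against trading a carboxylate-metal bond for a weaker hold on the neutral acid through O1, and with the ethyl pressure persisting it settled on a slightly uphill step. At the transition state it pictured the metal-carbon bond as nearly formed and C6-H6 as well stretched, with the proton roughly midway and somewhat nearer carbon.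

What does the climb cost? OrbMol v2 aims to copy ωB97M-V/def2-TZVPD, and a small network trained at that level on similar steps corrected its electronic energies. The whole is a singly charged cation, computed without a counterion. The scale is gas-phase electronic energy, from the first minimum. I find a climb of 9.8 kcal/mol to the saddle point. The barrier is that of a single starting conformer. On the barrier the forecaster offered 12.0 kcal/mol, which is 2.2 kcal/mol too high. The end lies 1.3 kcal/mol above the start. That leaves a barrier that comes to 8.5 kcal/mol for the way back. On the end minus the start the forecaster said 2.0 kcal/mol, which is 0.7 kcal/mol too high. Zero-point energy is not part of the electronic energies, while a hydrogen moves in this step.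

How far does the carbon come in? Rh3-C6 moves from 2.49 Å in the first minimum to 2.25 Å at the transition state and to 2.10 Å in the second minimum. For Rh3-C6 in the transition structure the guess came to 2.20 Å, 0.05 Å too short. How does the hydrogen arrive? H6-O4 is 1.26 Å at the saddle and 0.99 Å in the second minimum, and the angle C6-H6-O4 is 172° at the saddle point. And the other holds on the metal? Rh3-O1 runs from 2.06 Å in the first minimum to 2.11 Å in the transition state and to 2.19 Å in the second minimum. Rh3-N5 comes to 2.10 Å in the transition state, against 2.11 Å in the first minimum and 2.08 Å in the second minimum. At the saddle point the angle O1-Rh3-C6 comes to 97°, and the angle N5-Rh3-C6 passes from 76° at the saddle to 79° in the second minimum. Last I check the bond that breaks. C6-H6 runs from 1.09 Å in the first minimum to 1.37 Å at the saddle point. On C6-H6 at the transition state the forecaster named 1.35 Å, which is 0.02 Å too short. Its guess that the proton would be somewhat nearer carbon did not hold, as H6 lies closer to O4 than to C6 at the saddle.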